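`C[Si](C)(C)[c:5]1c(=O)o[cH:4][cH:1][cH:6]1.Br[C:2]#[CH:3]`

What does swapping the trimethylsilyl group on C5 of this pyrone for chlorine do to its reaction with bromoacetylene?

Let us begin with the drawing. The reaction of the trimethylsilyl member is `C[Si](C)(C)[c:5]1c(=O)o[cH:4][cH:1][cH:6]1.Br[C:2]#[CH:3]>>C[Si](C)(C)[C@@:5]12C(=O)O[C@@H:4]([CH:1]=[CH:6]1)[CH:3]=[C:2]2Br`. The ring partner is `C[Si](C)(C)[c:5]1[cH:6][cH:1][cH:4]oc1=O`, and in the chloro member it is `O=c1o[cH:4][cH:1][cH:6][c:5]1Cl`; the other partner, `[CH:3]#[C:2]Br`, stays the same. The ring has six atoms, five carbons and one oxygen. The group that varies sits on C5, an atom that gains a bond. C5-C2 forms, and C2 is the alkyne carbon that carries bromine. C4-C3 forms at the other side of the ring, where C4 is the carbon beside the ring oxygen and C3 carries hydrogen. In the same step C6-C1 rises to a double bond, while C5-C6 and C1-C4 drop to a single bond and C2-C3 drops from a triple to a double bond.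

Now, what might the group do? The forecaster reasoned that the methyl groups on silicon would sweep a wide cone next to the bromine as C5 approached C2. Chlorine was expected to pose little of this trouble. The forecaster judged that the electronic pulls of the two groups would be weak and would not overturn this. The forecaster expected the chloro member to have the lower barrier; it guessed the size of the gap as well.

For all that comes, the level is ωB97M-V/def2-TZVP//B3LYP-D3(BJ)/def2-SVP in the gas phase and the energies are given in electronic energy, unless something else is named; a barrier is counted from the separated molecules. The blind forecast that the chloro member would have the lower barrier holds: the barrier in electronic energy above the separated molecules at ωB97M-V/def2-TZVP//B3LYP-D3(BJ)/def2-SVP in the gas phase for the chloro member, 22.9 kcal/mol, is lower than that for the trimethylsilyl member, 26.4 kcal/mol. As to the size of the difference, the blind forecast of 2.0 kcal/mol for the gap by which the chloro member would lie below the other, both barriers taken in electronic energy above the separated molecules at ωB97M-V/def2-TZVP//B3LYP-D3(BJ)/def2-SVP in the gas phase, came out 1.5 kcal/mol too small, which counts as a hit. Going from one member to the other, the barrier in electronic energy above the separated molecules at ωB97M-V/def2-TZVP//B3LYP-D3(BJ)/def2-SVP in the gas phase of the trimethylsilyl member lies 3.5 kcal/mol above that of the chloro member.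

Where do the two transition states stand? The bond orders are of Wiberg's kind, in the IAO basis and the charges are IAO charges, at B3LYP-D3(BJ)/def2-SVP. The group sits on C5, and the bonds to ask about are C5-C2 and then C4-C3. C4-C3 at the transition state of the trimethylsilyl member, 2.12 Å, is shorter than C5-C2, 2.49 Å. C5-C2 at the transition state of the chloro member, 2.49 Å, is longer than C4-C3, 2.10 Å. Within the chloro member, at the transition state of the chloro member, C4-C3 is further along than C5-C2. Set side by side, the two members are about the same in the C5-C2 distance, the C4-C3 distance, the charge on C4, the charge on C2 and the charge on C3, all at the transition state. As for the position on the path, the transition state is early in both members.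

C5 itself carries the change of group, and there the charge on C5 at the transition state of the chloro member, -0.08 e, is more positive than that at the transition state of the trimethylsilyl member, -0.31 e.

The step ends in `C[Si](C)(C)[C@@]12C=C[C@@H](C=C1Br)OC2=O` and `O=C1O[C@H]2C=C[C@]1(Cl)C(Br)=C2`, and for these two, the reaction energy in electronic energy between the separate, relaxed molecules of the two sides at ωB97M-V/def2-TZVP//B3LYP-D3(BJ)/def2-SVP in the gas phase for the chloro member, -41.9 kcal/mol, and that for the trimethylsilyl member, -41.1 kcal/mol, are about the same. Finally, for the method that gave the geometries, the barrier in electronic energy above the separated molecules at B3LYP-D3(BJ)/def2-SVP in the gas phase for the chloro member, 17.4 kcal/mol, is lower than that for the trimethylsilyl member, 20.3 kcal/mol.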